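At the reactant end of the path stand two molecules, and the step as drawn is `CCC[C:4]#[N+:1][S-:9].C[C:2](CC#N)=[CH2:8]>>CCC[C:4]1=[N:1][S:9][CH2:8][C@@:2]1(C)CC#N`. The step drawn here, read from left to right, is a 1,3-dipolar cycloaddition of a nitrile sulfide to an alkene.

The nitrile sulfide `CCC[C:4]#[N+:1][S-:9]` is built on the sequence C4, N1, S9. C4 carries a propyl chain and is joined to N1 by a triple bond; N1 bears a formal positive charge, and S9, bonded to N1, a formal negative charge. The alkene `[CH2:8]=[C:2](C)CC#N` has its double bond between C2 and C8. C8 is a methylene end, and C2 bears a methyl group and a methylene that carries the cyano group.

The product `CCC[C:4]1=[N:1][S:9][CH2:8][C@@:2]1(C)CC#N` holds a five-membered ring. Going round that ring one meets C4, N1, S9, C8 and C2. Two bonds form, C4-C2 and S9-C8, and each ties an end of the nitrile sulfide to an end of the double bond. C2-C8 drops to a single bond. C4-N1 is drawn as a triple bond in the nitrile sulfide and as a double bond in the product. In the product C2 has four carbon neighbours: C4, C8, the methyl carbon and the methylene carbon of the side chain. The propyl chain, the methyl group and the cyano group are drawn alike on both sides.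

What follows is electronic energy at B3LYP-D3(BJ)/def2-SVP in the gas phase wherever nothing else is named, with each barrier counted from the complex of the two partners. By bond order is meant the Wiberg bond order in the IAO basis.

The atoms to look at on the climb are C4 and C2, and S9 and C8. 24% into the stretch of the path in which the bonds change, the electronic energy at B3LYP-D3(BJ)/def2-SVP in the gas phase stands at 14.2 kcal/mol above the complex of the two partners; C4-C2 is 2.49 Å long (bond order 0.12), S9-C8 is 2.76 Å long (0.16).

Where does the transition state lie? The transition state comes at 40% of the stretch of the path in which the bonds change. How high is it? The climb comes out as a 16.2 kcal/mol barrier in electronic energy above the complex of the two partners at B3LYP-D3(BJ)/def2-SVP in the gas phase. Beside it stands a 20.0 kcal/mol barrier in electronic energy above the complex of the two partners at ωB97M-V/def2-TZVP//B3LYP-D3(BJ)/def2-SVP in the gas phase.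

How far have the two forming bonds come at the transition state? The two forming bonds have made 30% of their change in bond order at the transition state, on average: by that measure (under 40% early, over 60% late) it is early; where it lies on the way, in per cent of the stretch, is another measure. Along the path the bonds change in one stage.

On the other side of the transition state, C4-C2 and S9-C8 are the bonds to look at again. 99% into the stretch of the path in which the bonds change, the electronic energy at B3LYP-D3(BJ)/def2-SVP in the gas phase stands at 20.8 kcal/mol below the complex of the two partners; C4-C2 is 1.61 Å long (bond order 0.92), S9-C8 is 2.09 Å long (0.90). At 99% of that stretch the path is not yet at its end: the energy there lies 11.4 kcal/mol above the minimum at the product end of the path. The calculation gives a reaction energy in electronic energy between the minima at the two ends of the path at B3LYP-D3(BJ)/def2-SVP in the gas phase that comes to -32.2 kcal/mol. This step's reaction energy is better taken from ωB97M-V/def2-TZVP, which on the same geometries gives -40.9 kcal/mol.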